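Read from the structures, `Fc1cccc([N:4]=[N+:3]=[N-:8])c1.C/[CH:2]=[CH:1]\CC#N>>C[C@@H:2]1[N:8]=[N:3][N:4](c2cccc(F)c2)[C@@H:1]1CC#N` has a fluorophenyl ring on N4 of the azide, N3 in the middle and N8 at the free end, and on the alkene a methyl group on C2 and a cyanomethyl group on C1, cis across the double bond. As drawn, from left to right, this step is a 1,3-dipolar cycloaddition of an azide to an alkene. The new bonds are N4-C1 and N8-C2, and C1-C2 and N3-N4 each drop to a single bond. The reacting atoms at the transition state form a ring of five atoms.

The forecaster reasoned that the unconjugated substituents would give the alkene little activation. Its cis substitution should raise the barrier above that of a terminal alkene. The reaction should gain energy from turning a carbon-carbon pi bond and part of the azide's pi system into two new ring bonds. Lost aryl conjugation with the azide and eclipsed cis substituents should temper that gain.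

The setting, unless another is named: electronic energy, ωB97M-V/def2-TZVP//B3LYP-D3(BJ)/def2-SVP, the gas phase, with a barrier measured from the separated molecules. The calculation finds a barrier of 19.1 kcal/mol above the separated molecules, in electronic energy at ωB97M-V/def2-TZVP//B3LYP-D3(BJ)/def2-SVP in the gas phase. The blind forecast of 25.0 kcal/mol for the barrier in electronic energy above the separated molecules at ωB97M-V/def2-TZVP//B3LYP-D3(BJ)/def2-SVP in the gas phase turned out 5.9 kcal/mol too high.

The reactant end of the path is a second starting point. From there the climb comes out as a barrier of 24.4 kcal/mol above the complex of the two partners, in electronic energy at ωB97M-V/def2-TZVP//B3LYP-D3(BJ)/def2-SVP in the gas phase. The gap between the two zeros can also be read at the level of the geometries. Counted from the complex of the two partners the barrier in electronic energy at B3LYP-D3(BJ)/def2-SVP in the gas phase is 6.9 kcal/mol higher than counted from the separated molecules. One caution: in a basis of this size each partner borrows the other's basis functions once the two are close, which lowers the complex and the transition state by a few kcal/mol against the separated molecules (basis-set superposition).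

The same structures then go to other levels. One set of structures, the saddle point and the minima on both sides as optimised at B3LYP-D3(BJ)/def2-SVP, gives a barrier in electronic energy above the separated molecules in the gas phase of 12.3 kcal/mol at B3LYP-D3(BJ)/def2-SVP, 17.4 kcal/mol at M06-2X/6-311+G(d,p), 12.6 kcal/mol at PBE0-D3(BJ)/def2-SVP, 17.9 kcal/mol at ωB97X-D/6-311+G(d,p) and 19.1 kcal/mol at ωB97M-V/def2-TZVP. Each single-point level can now be set beside the level of the geometries. Set against B3LYP-D3(BJ)/def2-SVP, M06-2X/6-311+G(d,p)//B3LYP-D3(BJ)/def2-SVP raises the barrier, counted from the separated molecules, by 5.1 kcal/mol; both barriers are in electronic energy in the gas phase. Set against B3LYP-D3(BJ)/def2-SVP, PBE0-D3(BJ)/def2-SVP//B3LYP-D3(BJ)/def2-SVP moves the barrier, counted from the separated molecules, by 0.3 kcal/mol: the two values count as about the same; both barriers are in electronic energy in the gas phase. Set against B3LYP-D3(BJ)/def2-SVP, ωB97X-D/6-311+G(d,p)//B3LYP-D3(BJ)/def2-SVP raises the barrier, counted from the separated molecules, by 5.6 kcal/mol; both barriers are in electronic energy in the gas phase.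

Solvent comes last, with two continuum models for each of two media. The barrier, counted from the separated molecules, rises by 1.4 kcal/mol on the way from the gas phase into a conductor-like polarizable continuum model of acetonitrile, at B3LYP-D3(BJ)/def2-SVP, in electronic energy. The barrier, counted from the separated molecules, moves by 0.2 kcal/mol on the way from the gas phase into the SMD (solvation model based on density) continuum model of acetonitrile, at B3LYP-D3(BJ)/def2-SVP, in electronic energy: the two values count as about the same. Toluene takes the same two models. The barrier, counted from the separated molecules, moves by 0.9 kcal/mol on the way from the gas phase into a conductor-like polarizable continuum model of toluene, at B3LYP-D3(BJ)/def2-SVP, in electronic energy: the two values count as about the same. The barrier, counted from the separated molecules, moves by 0.3 kcal/mol on the way from the gas phase into the SMD (solvation model based on density) continuum model of toluene, at B3LYP-D3(BJ)/def2-SVP, in electronic energy: the two values count as about the same.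

The step ends in the five-membered ring of `C[C@@H]1N=NN(c2cccc(F)c2)[C@@H]1CC#N`. The path closes with a reaction energy that comes to -25.8 kcal/mol between the minima at the two ends of the path, in electronic energy at ωB97M-V/def2-TZVP//B3LYP-D3(BJ)/def2-SVP in the gas phase. The geometry level has a reaction energy that comes to -21.5 kcal/mol between the minima at the two ends of the path, in electronic energy at B3LYP-D3(BJ)/def2-SVP in the gas phase. The two sides show a reaction energy that comes to -32.2 kcal/mol between the separate, relaxed molecules of the two sides, in electronic energy at ωB97M-V/def2-TZVP//B3LYP-D3(BJ)/def2-SVP in the gas phase. The blind forecast of -20.0 kcal/mol for the reaction energy in electronic energy between the separate, relaxed molecules of the two sides at ωB97M-V/def2-TZVP//B3LYP-D3(BJ)/def2-SVP in the gas phase turned out 12.2 kcal/mol too high.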